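Start with what the forecaster could see, and what stayed hidden. It had the two drawn structures, the bonds that change, and the method to be used. It had no energy, no length and no bond order from the calculation. So let us look at the same drawings ourselves.

The reactant is `N[C:5]1=[CH:2]C[C:4](=O)[N:9]1N`, a five-membered ring. In it N9 is bonded to the carbonyl carbon C4 and to C5, and N9 also carries an amino group. C5 carries a second amino group and is drawn with a double bond to C2. A methylene carbon links C2 to C4. The product is `N/[C:5]([C@H:2]1C[C:4]1=O)=[N:9]\N`. What has happened? N9-C4 breaks, and C4-C2 forms. C2, the methylene carbon and C4 now make a three-membered ring with the carbonyl group still on C4. C5-C2 drops to a single bond, while N9-C5 rises to a double bond. C4 has moved from nitrogen to carbon, and it stays tied to the methylene carbon throughout.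

How did the forecaster get from here to its guesses? The forecaster reasoned that the bond to be cut is an amide bond, stabilised by conjugation of the nitrogen lone pair with the carbonyl group. It reasoned that the amino group on C5 would push further electron density into the ring and so would strengthen the delocalisation of the reactant. The forecaster thought that closing a three-membered ring around a carbonyl carbon would be costly as well. With no catalyst to help, it expected a very high barrier. For the saddle point it expected a product-like geometry, with C4 bridging N9 and C2. The new bond should already be fairly short there, and the forecaster pictured the old bond as clearly broken yet somewhat the shorter of the two.

Now to the calculation, and you should begin with geometry. At the saddle point the reacting atoms C4, C2, C5 and N9 form a ring of four atoms, and the path has a single stage. Where does the new bond stand? The optimised structure has C4-C2 at 1.77 Å at the transition state, against C4-C2 at 1.49 Å at the product end of the path. On this distance, the blind forecast of 1.95 Å for C4-C2 at the transition state was 0.18 Å too long. And the amide bond? It starts as N9-C4 at 1.39 Å at the reactant end of the path and the saddle point shows N9-C4 at 2.13 Å at the transition state. The forecast of 1.85 Å for N9-C4 was 0.28 Å too short.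

Lengths are one gauge; bond orders are another. A word on definitions: charges are IAO charges and bond orders are Wiberg bond orders in the IAO basis, at B3LYP-D3(BJ)/def2-SVP. At the saddle point you find C4-C2 with a bond order of 0.55 at the transition state and N9-C4 with a bond order of 0.29. The two bonds that only change their order appear as N9-C5 with a bond order of 1.39 and C5-C2 with a bond order of 1.15. How far along is that? For the new bond, C4-C2 stands at 59% of its change in bond order. For the old one, N9-C4 stands at 76% of its change in bond order. Counting both, on average the two forming and breaking bonds stand at 68% of their change in bond order. As for the place of the saddle point on the path, the blind forecast that the transition state would be late holds: the saddle point is late.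

The charges come next. The nitrogen goes from N9 with a charge of -0.09 e at the reactant end of the path to N9 with a charge of -0.34 e at the transition state. The carbonyl carbon goes from C4 with a charge of 0.41 e at the reactant end of the path to C4 with a charge of 0.42 e at the transition state.

Last, the energies, and here the convention has to be fixed: energies are given in electronic energy at ωB97M-V/def2-TZVP//B3LYP-D3(BJ)/def2-SVP in the gas phase, unless something else is named, and a barrier is counted from the minimum at the reactant end of the path. The two ends of the path are separated by a reaction energy of 42.2 kcal/mol in electronic energy between the minima at the two ends of the path at ωB97M-V/def2-TZVP//B3LYP-D3(BJ)/def2-SVP in the gas phase. How high is the saddle point? The calculation arrives at a barrier in electronic energy above the minimum at the reactant end of the path at ωB97M-V/def2-TZVP//B3LYP-D3(BJ)/def2-SVP in the gas phase that comes to 63.2 kcal/mol. Concerning that height, the blind forecast of 55.0 kcal/mol for the barrier in electronic energy above the minimum at the reactant end of the path at ωB97M-V/def2-TZVP//B3LYP-D3(BJ)/def2-SVP in the gas phase was 8.2 kcal/mol too low.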